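`CO[C:8](=O)[C@@:5]1(C)[CH:1]=[CH:6][C:4](C2CC2)=[CH:2]1`

The ring has five carbons: C5, C1, C6, C4 and C2. C5 is the saturated one. It carries a methyl group and, through the carbonyl carbon C8, the ester group. Its ring neighbours are C1, which bears one hydrogen, and C2. C1 and C6 share one double bond, C4 and C2 the other, and C4 carries the cyclopropyl group.

As drawn: `CO[C:8](=O)[C@@:5]1(C)[CH:1]=[CH:6][C:4](C2CC2)=[CH:2]1>>CO[C:8](=O)[C@@H:1]1[C:5](C)=[CH:2][C:4](C2CC2)=[CH:6]1`

C8-C1 forms and C8-C5 breaks. On the product side C5 keeps its methyl group and shares a double bond with C2, C4 shares one with C6, and C1 holds hydrogen and the ester group.

As drawn, from left to right, this step is a [1,5]-sigmatropic shift of an acyl group around a cyclopentadiene ring.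

The forecaster reasoned that C8 could take electron density from the diene into its carbon-oxygen antibonding orbital. It expected a transition state stabilised beyond what a plain alkyl group could manage. It reasoned that the cyclopropyl group on C4 should lower the barrier slightly by donating into the diene.

For the energy of the step, the forecaster pictured a reactant with both substituents on one saturated carbon. It expected the product to gain from a methyl group on a double-bond carbon and from substituents spread over two carbons. It thought the ester group would stay unconjugated in both isomers and the cyclopropyl group would stay conjugated in both. It concluded that the step should run downhill.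

Convention from here on: here the level is ωB97M-V/def2-TZVP//B3LYP-D3(BJ)/def2-SVP in the gas phase, energies are told in electronic energy and a barrier is measured from the reactant at its lowest located minimum, save where something else is named.

The climb to the saddle point comes out as a 31.2 kcal/mol barrier at ωB97M-V/def2-TZVP//B3LYP-D3(BJ)/def2-SVP in the gas phase, in electronic energy, above the reactant at its lowest located minimum. On the height of that climb, the blind forecast of 27.0 kcal/mol for the barrier in electronic energy above the reactant at its lowest located minimum at ωB97M-V/def2-TZVP//B3LYP-D3(BJ)/def2-SVP in the gas phase lies 4.2 kcal/mol under the calculated value.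

A second starting point is the minimum at the reactant end of the path. From there the calculation has a 31.2 kcal/mol barrier at ωB97M-V/def2-TZVP//B3LYP-D3(BJ)/def2-SVP in the gas phase, in electronic energy, above the minimum at the reactant end of the path.

Now I keep the geometries and swap the level: the barrier in electronic energy above the reactant at its lowest located minimum in the gas phase, always with the saddle point and the minima on both sides as optimised at B3LYP-D3(BJ)/def2-SVP, comes to 28.4 kcal/mol at B3LYP-D3(BJ)/def2-SVP, 29.4 kcal/mol at B3LYP-D3(BJ)/def2-TZVP, 29.2 kcal/mol at M06-2X/6-31G(d), 30.7 kcal/mol at ωB97X-D/def2-TZVP and 31.2 kcal/mol at ωB97M-V/def2-TZVP.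

Two shifts go into these notes beside that list. Set against B3LYP-D3(BJ)/def2-SVP, M06-2X/6-31G(d)//B3LYP-D3(BJ)/def2-SVP moves the barrier, counted from the reactant at its lowest located minimum, by 0.8 kcal/mol: the two values count as about the same; both barriers are in electronic energy in the gas phase. Set against B3LYP-D3(BJ)/def2-SVP, ωB97X-D/def2-TZVP//B3LYP-D3(BJ)/def2-SVP raises the barrier, counted from the reactant at its lowest located minimum, by 2.3 kcal/mol; both barriers are in electronic energy in the gas phase.

Last question: where does the step lead?

The step comes to a -3.0 kcal/mol reaction energy at B3LYP-D3(BJ)/def2-SVP in the gas phase, in electronic energy, between the minima at the two ends of the path.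

It also shows a -2.1 kcal/mol reaction energy at ωB97M-V/def2-TZVP//B3LYP-D3(BJ)/def2-SVP in the gas phase, in electronic energy, between the minima at the two ends of the path.

The isomers stand at a -2.8 kcal/mol reaction energy at ωB97M-V/def2-TZVP//B3LYP-D3(BJ)/def2-SVP in the gas phase, in electronic energy, between the reactant and the product, each at its lowest located minimum.

The blind forecast of -4.0 kcal/mol for the reaction energy in electronic energy between the reactant and the product, each at its lowest located minimum at ωB97M-V/def2-TZVP//B3LYP-D3(BJ)/def2-SVP in the gas phase lies 1.2 kcal/mol under the calculated value and counts as a hit.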